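`C/[N:9]=[CH:8]/[O:3][CH:4]=O>>C[N:9]([CH:8]=[O:3])[CH:4]=O`

`CC[C:4](=O)[O:3]/[CH:8]=[N:9]/C>>CC[C:4](=O)[N:9](C)[CH:8]=[O:3]`

The two reactions shown share their class: either one, taken from left to right as drawn, is a Mumm rearrangement.

The hydrogen member and the ethyl member share the four atoms that carry the change: O3, C4, C8 and N9. On the left-hand side, O3 links the carbonyl carbon C4 to C8, and C8 is double-bonded to N9, which bears a methyl group. On the right-hand side, N9 holds the methyl group and both C4 and C8, and each of those two carbons is now a carbonyl carbon. The right-hand side has a new bond, N9-C4, and O3-C4 is lost. C8-O3 rises to a double bond and C8-N9 drops to a single bond. The one group changed from member to member stands on C4: the hydrogen member has a hydrogen atom there, the ethyl member an ethyl group. On each side that group sits on C4 itself, an atom whose bonds change; C4 is joined to O3 on the left-hand side and to N9 on the right-hand side.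

A reaction energy is, for both members, the difference between the reactant and the product, each at its lowest located minimum, left-hand side subtracted from right-hand side; the reaction energies compared are electronic ones, from the single level B3LYP-D3(BJ)/def2-SVP; the same structures, those optimised in the gas phase, are used in both media; a difference of 1.0 kcal/mol or less is too close to call; above that, the lower reaction energy is the more negative or less positive one.

Taken in the gas phase, the reaction energy is -23.0 kcal/mol in the hydrogen member's case and -22.0 kcal/mol in the ethyl member's; neither is named as the lower, since 1.0 kcal/mol is too close to call.

The reaction energies in a conductor-like polarizable continuum model of acetonitrile are -24.8 kcal/mol (the hydrogen member) and -23.0 kcal/mol (the ethyl member); the difference comes to 1.8 kcal/mol, and the lower value belongs to the hydrogen member.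

On paper, the ethyl member's reaction forwards and the hydrogen member's backwards add up to an exchange, whose energy is the ethyl member's reaction energy less the hydrogen member's.

Putting the conductor-like model of acetonitrile in place of the gas phase shifts the hydrogen member's reaction energy by -1.8 kcal/mol and the ethyl member's by -1.0 kcal/mol; that takes the difference from +1.0 kcal/mol to +1.8 kcal/mol: a change of 0.8 kcal/mol.

The count for this class covers 136 pairs built from 109 reactions: a pair's difference changes by a median of 0.7 kcal/mol, against 0.9 kcal/mol for a reaction energy alone, both as sizes; in eight pairs out of ten the change is 1.2 kcal/mol or less; for the 96 pairs that can be ranked in the gas phase, the ranking in the conductor-like model of acetonitrile is the same in 92, reversed in none and too close to call in 4; the pairs counted for the class include this pair.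

In the case of one more pair from this class, take the difference as it stands in the gas phase and use that value in the conductor-like model of acetonitrile: eight pairs out of ten stay within 1.2 kcal/mol; the lower member stays the lower in 92 of 96 pairs that can be ranked; single reaction energies are shifted more, but less than twice as much: 0.9 kcal/mol against 0.7 kcal/mol in the median; the 1.2 kcal/mol reflects how the differences scatter, not how accurate the continuum model is.

Carried over unchanged, this pair's difference would be off by 0.8 kcal/mol, within the 1.2 kcal/mol allowed; no ranking can be given in the gas phase; in the conductor-like model of acetonitrile the hydrogen member is the lower.

How often such an estimate holds was counted on some computed cases of the class; for further cases it may hold less often.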